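From `c1cc[c:1]([N+:7]#[C-:4])c(C2CC2)c1>>c1cc[c:1]([C:4]#[N:7])c(C2CC2)c1` the bonds that have to be made and broken can be read directly: C1-C4 forms and C1-N7 breaks. The step drawn here, read from left to right, is a rearrangement of an isocyanide to a nitrile. The reactant is a benzene ring with two neighbouring substituents, an isocyano group and a cyclopropyl group, and it is a neutral molecule with one formal positive and one formal negative charge. The isocyano group is attached through N7, which is joined to the ring carbon C1 by a single bond and to the terminal carbon C4 by a triple bond. As drawn, N7 carries the formal positive charge and C4 the formal negative charge, and C4 has no other neighbour. C1 bears no hydrogen: its neighbours are two ring carbons and N7. One of those ring carbons carries the cyclopropyl group, the other a hydrogen. The cyclopropyl group is a three-membered ring of carbon atoms, attached to the benzene ring through one of its three carbons. No bond of that group changes in this step, and none of the benzene ring. C4 and N7 remain bonded to each other, by a triple bond on both sides of the arrow. The product is a neutral molecule with no formal charges: C1 now bears C4, and N7 is the terminal atom with no other neighbour, so that a cyano group, attached through carbon, stands beside the cyclopropyl group.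

Electronic energies in the gas phase, barriers from the reactant at its lowest located minimum; both levels on geometries from B3LYP-D3(BJ)/def2-SVP. 41.8 kcal/mol at B3LYP/def2-SVP, 42.1 kcal/mol at B3LYP-D3(BJ)/def2-SVP: this step's barrier moves by +0.3 kcal/mol between the two. Among the 192 steps of its class computed alike the median move is +0.2 kcal/mol; between -0.1 kcal/mol and +0.4 kcal/mol lie eight of ten: this step lies inside that span. The class's median move, +0.2 kcal/mol, is small: what counts on a next step of this class computed alike is the allowance: the barrier at B3LYP/def2-SVP with the median added came within 0.3 kcal/mol of the barrier at B3LYP-D3(BJ)/def2-SVP in eight of ten or more of these steps. On this step itself 41.8 kcal/mol with the median added gives 42.0 kcal/mol, 0.1 kcal/mol from the 42.1 kcal/mol at B3LYP-D3(BJ)/def2-SVP: within that allowance.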